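Take the step `C[C:4]#[CH:2].CC[S:5][OH:1]>>CC[S@:5]([C:4](C)=[CH2:2])=[O:1]` and name the bonds that have to change: C2-H1 and C4-S5 form, and O1-H1 breaks. What do you see in each molecule? In `[CH:2]#[C:4]C` the alkyne carbon C2 carries one hydrogen, C4 carries the methyl group, and C2-C4 is drawn triple. In `CC[S:5][OH:1]` sulfur S5 carries the ethyl group and O1, and O1 carries H1. Now read the right-hand side, `[CH2:2]=[C:4](C)[S@:5](=[O:1])CC`. C2 is a methylene end with H1 bonded to it, C4 holds S5, C2-C4 is drawn double, and O1-S5 has gone from single to double. So H1 has passed from oxygen to carbon, and sulfur has bonded to the other alkyne carbon.

As drawn, from left to right, this step is a syn addition of a sulfenic acid to an alkyne over five centres, giving the vinyl sulfoxide.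

Where was the saddle point found? The saddle point and the minima on both sides were optimised at B3LYP-D3(BJ)/def2-SVP, and every other level you meet in this case is a single point on those structures. That leaves you two open questions. How high is the barrier at the level of the optimisation? And how far does the number differ from level to level?

Here the level is B3LYP-D3(BJ)/def2-SVP in the gas phase, energies are told in electronic energy and a barrier is measured from the separated molecules, save where something else is named. For the climb to the saddle point, the calculation finds a barrier that comes to 8.1 kcal/mol in electronic energy above the separated molecules at B3LYP-D3(BJ)/def2-SVP in the gas phase. For the step as a whole, you have a reaction energy that comes to -25.4 kcal/mol in electronic energy between the separate, relaxed molecules of the two sides at B3LYP-D3(BJ)/def2-SVP in the gas phase.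

Now take the next level, PBE0-D3(BJ)/def2-TZVP. What does it give for the climb? Write down a barrier that comes to 6.3 kcal/mol in electronic energy above the separated molecules at PBE0-D3(BJ)/def2-TZVP//B3LYP-D3(BJ)/def2-SVP in the gas phase. Beside it goes a reaction energy that comes to -36.5 kcal/mol in electronic energy between the separate, relaxed molecules of the two sides at PBE0-D3(BJ)/def2-TZVP//B3LYP-D3(BJ)/def2-SVP in the gas phase. And the shift against the level of the optimisation? From B3LYP-D3(BJ)/def2-SVP to PBE0-D3(BJ)/def2-TZVP//B3LYP-D3(BJ)/def2-SVP the barrier, counted from the separated molecules, falls by 1.8 kcal/mol; both barriers are in electronic energy in the gas phase.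

Turn finally to ωB97M-V/def2-TZVP and ask the same things of it. For the climb, you now write a barrier that comes to 14.0 kcal/mol in electronic energy above the separated molecules at ωB97M-V/def2-TZVP//B3LYP-D3(BJ)/def2-SVP in the gas phase. Beside it goes a reaction energy that comes to -29.9 kcal/mol in electronic energy between the separate, relaxed molecules of the two sides at ωB97M-V/def2-TZVP//B3LYP-D3(BJ)/def2-SVP in the gas phase. What is the shift this time? From B3LYP-D3(BJ)/def2-SVP to ωB97M-V/def2-TZVP//B3LYP-D3(BJ)/def2-SVP the barrier, counted from the separated molecules, rises by 5.9 kcal/mol; both barriers are in electronic energy in the gas phase.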